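Take the reaction as drawn, and ask what sits on the atoms that react: `O=[C:5]=[CH:9]F.O=[C:8]=[CH:7]F>>O=[C:5]1[C@@H:9](F)[C:8](=O)[C@@H:7]1F`. The step drawn here, read from left to right, is a [2+2] cycloaddition of two ketenes to a cyclobutane-1,3-dione. What do you have on the left? Two molecules of one and the same ketene, each with a fluorine and a hydrogen on its end carbon. In one molecule that end carbon is C9, and its neighbour C5 carries the oxygen; in the other it is C7, and its neighbour C8 carries the oxygen. Which bonds are new? C9-C8 forms, and C5-C7 forms. What of the old links between those carbons? C9-C5 drops to a single bond, and C7-C8 drops to a single bond. And what stands on the right? A four-membered ring of carbons in the order C5, C9, C8, C7, with C5 and C8 as its carbonyl carbons. As its zero a barrier has the separated molecules; all barriers rest on electronic energies from B3LYP-D3(BJ)/def2-SVP; every structure stays as optimised in the gas phase; a solvent model changes the energy alone. In the gas phase this step's barrier is 4.7 kcal/mol; in a conductor-like polarizable continuum model of toluene it is 2.3 kcal/mol; that makes a shift of -2.4 kcal/mol. In the class as counted, 51 steps, a median shift of -2.5 kcal/mol is found, and a span of -3.5 kcal/mol to -1.7 kcal/mol for eight of ten; this step, itself counted, lies within that span. Where a further step of this class comes in, the class's rule gives that step's barrier in the conductor-like model of toluene as the one in the gas phase less 2.5 kcal/mol; the margin that goes with the estimate is 1.0 kcal/mol (so far does the span reach from its median); that margin is on the change of medium alone. With this step's own numbers the rule reads 4.7 kcal/mol less 2.5 kcal/mol, or 2.2 kcal/mol, and the calculation in the conductor-like model of toluene has 2.3 kcal/mol, a distance of 0.1 kcal/mol, inside the margin; had nothing been taken off, 2.4 kcal/mol would lie between the two.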